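In `C[Si](C)(C)C[S@:2]([CH2:5][CH:4]=[CH2:8])=[O:7]>>C[Si](C)(C)C[S:2][O:7][CH2:8][CH:4]=[CH2:5]`, the bond to be made is C8-O7 and the bond to be broken is C5-S2. The step drawn here, read from left to right, is a [2,3]-sigmatropic rearrangement of an allylic sulfoxide or selenoxide (the Mislow-Evans type). The reactant `[CH2:8]=[CH:4][CH2:5][S@:2](=[O:7])C[Si](C)(C)C` is a sulfoxide: S2 carries the doubly bonded oxygen O7, an allyl group and a trimethylsilylmethyl group, and the drawing marks S2 as a stereocentre. In the allyl group, C5 is the methylene carbon attached to S2, C4 is the methine carbon, and C8 is the terminal methylene carbon, joined to C4 by the double bond. The silicon atom bears three methyl groups and is linked to S2 through a methylene carbon; none of the bonds of this group changes in the step. O7 and C8 stand at opposite ends of the chain O7, S2, C5, C4, C8, and the new bond joins these two ends. In the same step, C4-C5 rises to a double bond, C8-C4 drops to a single bond, and S2-O7 drops to a single bond. At the saddle point, the reacting atoms S2, O7, C8, C4 and C5 form a ring of five atoms. The product `[CH2:5]=[CH:4][CH2:8][O:7][S:2]C[Si](C)(C)C` is a sulfenate ester, and what is new in it is the allyl group bound through oxygen: O7 bears S2 and C8, S2 bears O7 and the trimethylsilylmethyl group and is drawn with no stereocentre, and C5 is now the terminal methylene carbon of the double bond. In this class one molecule passes through the saddle point; level, geometries and harmonic frequencies: B3LYP-D3(BJ)/def2-SVP, gas phase; both barriers count from the reactant at its lowest located minimum. Vibrations keep half a quantum each even at absolute zero: the zero-point energy; its change on the way to the saddle point goes into the barrier. A correction of -0.8 kcal/mol leads from 15.7 kcal/mol in electronic energy to 14.9 kcal/mol with zero-point energy. In the 114 reactions counted for this class the median correction is -0.7 kcal/mol, four in five from -1.0 kcal/mol to -0.5 kcal/mol. Taking 0.7 kcal/mol off the electronic barrier of each of these reactions gave the one with zero-point energy to within 0.3 kcal/mol in at least four cases in five: the margin to keep. 15.7 kcal/mol less 0.7 kcal/mol leaves 15.0 kcal/mol; computed: 14.9 kcal/mol; the gap, 0.1 kcal/mol, lies inside the margin. On the same geometries the more reliable ωB97M-V/def2-TZVP gives this step an electronic barrier of 28.4 kcal/mol.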